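`[CH:1]#[N+:3][CH2-:9].CC(=O)OCC[C:2]#[CH:4]>>CC(=O)OCC[C:2]1=[CH:4][CH2:9][N:3]=[CH:1]1`

`[CH:1]#[N+:3][CH2-:9].c1ccc(CC[C:2]#[CH:4])cc1>>c1ccc(CC[C:2]2=[CH:4][CH2:9][N:3]=[CH:1]2)cc1`

Each of the two reactions drawn here, read from left to right, is a 1,3-dipolar cycloaddition of a nitrile ylide to an alkyne.

One group separates the two structures: the acetoxymethyl member carries an acetoxymethyl group where the benzyl member carries a benzyl group. The rest of the two drawings is the same. Each reaction starts from the same nitrile ylide, a three-atom chain in which the methine carbon C1 is triple-bonded to N3 and N3 is bonded to the methylene carbon C9; N3 bears the formal positive charge and C9 the formal negative charge. The partner in each case is a terminal alkyne, with the hydrogen-bearing C4 at its end and the internal carbon C2 beside it. Two bonds form, C1-C2 and C9-C4, and no bond breaks. C2-C4, a triple bond in the alkyne, is a double bond in the product, and so is C1-N3, a triple bond in the ylide. C2 bears a methylene carbon, and that methylene carbon bears the changed group, which places the group further off from the reacting atoms. The group joins through its own methylene carbon, bonded to an ester oxygen in the acetoxymethyl group and to a phenyl ring in the benzyl group. Each product is a five-membered ring holding one nitrogen atom and two double bonds. Its ring atoms run C1, C2, C4, C9, N3, and the side chain with the changed group stands on C2.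

No lower barrier is named where the two lie within 1.0 kcal/mol; one set of geometries, from B3LYP-D3(BJ)/def2-SVP, serves both kinds of energy, and the harmonic frequencies come from there too; the barriers are given at B3LYP-D3(BJ)/def2-SVP, in the gas phase, all of them; either member's barrier starts from the separated molecules; the free energies are for 298.15 K, each molecule taken as an ideal gas at 1 atm; at the saddle point the two molecules move as one: of two molecules' translation and rotation only one molecule's is left, and the free energy counts that loss where the electronic energy does not.

The acetoxymethyl member's barrier stands at 6.9 kcal/mol and the benzyl member's at 5.4 kcal/mol in electronic energy; the gap is 1.5 kcal/mol, and the lower barrier is the benzyl member's.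

In free energy, the acetoxymethyl member has a barrier of 19.2 kcal/mol and the benzyl member one of 18.8 kcal/mol; the gap, 0.4 kcal/mol, is too close to call.

The barriers move by +12.3 kcal/mol for the acetoxymethyl member and by +13.4 kcal/mol for the benzyl member between electronic energy and free energy; with its sign, as the benzyl member's barrier less the acetoxymethyl member's, the gap reads -1.5 kcal/mol and then -0.4 kcal/mol: a move of 1.1 kcal/mol.

Taking the counted pairs of the class together, 164 pairs of 191 reactions, barriers move by 12.4 kcal/mol in the median, gaps by 0.5 kcal/mol, each taken without its sign; in eight of ten pairs the gap moves by 1.1 kcal/mol at most; where the gap is called in electronic energy, in 113 pairs, the order holds in free energy in 100, turns in 1 and is too close to call in 12; the count takes in this pair too.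

Turning to a further pair of the class, what the gap is in electronic energy serves as the estimate in free energy, and eight of ten stay within 1.1 kcal/mol of that; the barriers themselves move at least twice as far: 12.4 kcal/mol in the median against 0.5 kcal/mol; none of these numbers says how accurate the harmonic treatment is.

This pair's gap moves by 1.1 kcal/mol, within the allowance of 1.1 kcal/mol; the benzyl member has the lower barrier in electronic energy; in free energy the two are too close to call.

How often such an estimate holds was counted on some computed cases of the class; for further cases it may hold less often.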